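`C/[N:6]=[CH:4]\[C:2](O)=[CH2:3].[H][H]`

Ring of six atoms at the saddle point: Ha, Hb, C3, C2, C4 and N6, all of them in the step `C/[N:6]=[CH:4]\[C:2](O)=[CH2:3].[H][H]>>C[NH:6]/[CH:4]=[C:2](/O)[CH3:3]`. Reading the two sides: the hydrogen molecule comes apart and hands one atom to each end of the chain C3, C2, C4, N6. So Ha-Hb breaks, C3-Hb forms and N6-Ha forms. As drawn, N6-C4 drops to a single bond, C2-C4 rises to a double bond and C3-C2 drops to a single bond. The methylene end at C3 becomes a methyl group, the hydroxyl group stays on C2, and the methyl group stays on N6. Two molecules on the left, one on the right.

Where the geometries come from: the saddle point and the minima on both sides were optimised at B3LYP-D3(BJ)/def2-SVP, in the gas phase. Every other level here is a single point on those geometries. Two questions for these notes. How high does this saddle point stand at each level? And how far does each number sit from the one at the geometry's own level?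

What follows is electronic energy at B3LYP-D3(BJ)/def2-SVP in the gas phase wherever nothing else is named, with each barrier counted from the separated molecules. The calculation assigns the step a barrier in electronic energy above the separated molecules at B3LYP-D3(BJ)/def2-SVP in the gas phase that comes to 38.7 kcal/mol.

Now the single points, one level at a time. Keeping the geometries, the calculation returns a barrier in electronic energy above the separated molecules at B3LYP/def2-SVP//B3LYP-D3(BJ)/def2-SVP in the gas phase that comes to 42.5 kcal/mol. The next single point yields a barrier in electronic energy above the separated molecules at M06-2X/def2-TZVP//B3LYP-D3(BJ)/def2-SVP in the gas phase that comes to 45.4 kcal/mol. Computed once again on those structures, the step has a barrier in electronic energy above the separated molecules at ωB97M-V/def2-TZVP//B3LYP-D3(BJ)/def2-SVP in the gas phase that comes to 44.6 kcal/mol.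

On to the second question, with the levels in the same order. Going from B3LYP-D3(BJ)/def2-SVP to B3LYP/def2-SVP//B3LYP-D3(BJ)/def2-SVP, in electronic energy in the gas phase, raises the barrier, counted from the separated molecules, by 3.8 kcal/mol. Next, going from B3LYP-D3(BJ)/def2-SVP to M06-2X/def2-TZVP//B3LYP-D3(BJ)/def2-SVP, in electronic energy in the gas phase, raises the barrier, counted from the separated molecules, by 6.7 kcal/mol. And for the remaining level, going from B3LYP-D3(BJ)/def2-SVP to ωB97M-V/def2-TZVP//B3LYP-D3(BJ)/def2-SVP, in electronic energy in the gas phase, raises the barrier, counted from the separated molecules, by 6.0 kcal/mol.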